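The forecaster thought at once of a carbon-hydrogen bond of a small alkane adding across a three-atom dipole. Let us put the structures on the board before we go on. The reaction is `[CH4:7].O[C@H]1O[C-:3]1[NH+:5]=[CH2:2]>>OC1O[CH:3]1[NH:5][CH2:2][CH3:7]`, and partner A is `[CH2:2]=[NH+:5][C-:3]1O[C@@H]1O`, which bears C2, C3 and N5, and partner B is `[CH4:7]`, which bears C7 and H7. In partner A the formally negative C3 sits in a three-membered ring with an oxygen and a carbon that carries a hydroxyl group. C3 is attached to the formally positive N5, and N5 is drawn with a double bond to the terminal methylene carbon C2. Partner B has four equal bonds to hydrogen, and we follow one of them. On going to `[CH3:7][CH2:2][NH:5][CH:3]1OC1O`, C7-H7 breaks, C3-H7 forms and C2-C7 forms, while the formal charges on C3 and N5 disappear. The reacting atoms C3, N5, C2, C7 and H7 make a ring of five atoms at the saddle point.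

Now the reasoning from the structures alone. The forecaster pictured C3 as the base that would pull H7 away, with C7 expected to attach to C2. The forecaster judged partner B to be a poor partner, since its bond to hydrogen was thought to be strong and unpolarised. It reasoned that nothing in partner B would steady developing charge. Against that, the forecaster argued that the driving force should be large, because two sigma bonds would be made for one lost and the charge separation would vanish. From these two opposing thoughts the forecaster expected a barrier set mainly by the stretching of the bond to hydrogen. For the geometry, the forecaster expected C7-H7 to be stretched while C2-C7 would still be long. As for the look of the saddle point, the forecaster concluded that it should be central.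

We turn to what the calculation gives, starting with geometry. For the bond to hydrogen in partner B, we start from C7-H7 at 1.10 Å at the reactant end of the path. At the saddle point the calculation gives C7-H7 at 1.45 Å at the transition state, and the forecast of 1.32 Å for C7-H7 was 0.13 Å too short, which counts as a hit. The hydrogen's new contact is C3-H7 at 1.36 Å. For the carbon-carbon contact the calculation gives C2-C7 at 2.53 Å, and the forecast of 2.25 Å for C2-C7 was 0.28 Å too short. The saddle point has a single imaginary frequency of 1363i cm-1. Which atoms move in that mode? Of the stretching of the three forming and breaking bonds in the imaginary mode, C7-H7 makes up 56%, and of the stretching of the three forming and breaking bonds in the imaginary mode, C3-H7 makes up 44%.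

Next we ask how high the saddle point lies. For the convention, the level is M06-2X/def2-TZVP//B3LYP-D3(BJ)/def2-SVP in the gas phase and the energies are given in electronic energy, unless something else is named; a barrier is counted from the separated molecules. We can take the climb apart into what each partner pays to reach its shape at the saddle point and what the two get back from each other: the 15.3 kcal/mol of electronic energy to distort partner A, the 33.5 kcal/mol of electronic energy to distort partner B and the electronic interaction energy of -26.1 kcal/mol between them add up to the barrier of 22.7 kcal/mol in electronic energy above the separated molecules at B3LYP-D3(BJ)/def2-SVP in the gas phase. Then the calculation gives a 25.3 kcal/mol barrier in electronic energy above the separated molecules at M06-2X/def2-TZVP//B3LYP-D3(BJ)/def2-SVP in the gas phase. On the height: the blind forecast of 30.0 kcal/mol for the barrier in electronic energy above the separated molecules at M06-2X/def2-TZVP//B3LYP-D3(BJ)/def2-SVP in the gas phase was 4.7 kcal/mol too high.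

What remains is how far the bonds have come. A word on definitions: charges are IAO charges and bond orders are Wiberg bond orders in the IAO basis, at B3LYP-D3(BJ)/def2-SVP. For the hydrogen transfer, C7-H7 stands at 53% of its change in bond order at the transition state, and C3-H7 stands at 53% of its change in bond order. For the carbon-carbon bond, C2-C7 stands at 35% of its change in bond order. Over the whole set, the three forming and breaking bonds have made 47% of their change in bond order on average. On the position of the saddle point along the path: the blind forecast that the transition state would be central holds: this is a central transition state.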